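The forecaster could see the structures and the bonds that change. It could see no number from the calculation. The reaction as drawn is `CO[c:9]1o[cH:8][cH:7][cH:1]1.CC(C)OC[CH:6]=[O:5]>>CO[C@:9]12O[C@H:8]([CH:7]=[CH:1]1)[C@H:6](COC(C)C)[O:5]2`. The step drawn here, read from left to right, is a hetero-Diels-Alder reaction of a diene with a heterodienophile. Of the two molecules, partner A is `CO[c:9]1[cH:1][cH:7][cH:8]o1`, which bears C1, C7, C8 and C9, and partner B is `CC(C)OC[CH:6]=[O:5]`, which bears O5 and C6. Two bonds form, C8-C6 and C9-O5. In partner A the methoxy group stands on C9, a ring carbon next to the ring oxygen, and C8 is the other carbon next to that oxygen. Partner B carries the aldehyde group, with C6 double-bonded to O5. Across the step C7-C1 rises to a double bond, while C8-C7, C1-C9 and C6-O5 each drop to a single bond. The old ring oxygen ends up as a bridge between C9 and C8, and C9 carries the methoxy group, that bridge and O5.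

The forecaster reasoned that the methoxy group on C9 would push electron density through the ring toward C8. That should make C8 the nucleophilic end of partner A, and it should meet C6, the electrophilic end of partner B. The forecaster expected C8-C6 to form well ahead of C9-O5. It reasoned that O5 would be attacking a carbon made electron-rich by the same methoxy group, but that premise is probably mistaken, as the group enriches C1 and C8 rather than its own carbon, C9. The forecaster pictured a partial bond at C8-C6 and a long contact at C9-O5. The forecaster reasoned that the ring of partner A would have to give up its stabilization and that an unactivated aldehyde would be a weak partner. It expected the methoxy group to ease that cost by polarizing the ring. The forecaster concluded that the step would be demanding yet thermally accessible. The forecaster expected a central transition state from one bond fairly advanced and the other barely begun in a step only mildly exothermic.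

Now the energies. What follows is electronic energy at ωB97M-V/def2-TZVP on geometries from B3LYP-D3(BJ)/def2-SVP in the gas phase, with each barrier counted from the separated molecules, wherever nothing else is named. Start with the two ends of the step: the calculation has a -8.3 kcal/mol reaction energy at ωB97M-V/def2-TZVP//B3LYP-D3(BJ)/def2-SVP in the gas phase, in electronic energy, between the separate, relaxed molecules of the two sides. How high is the pass between them? The computed answer is a barrier of 11.9 kcal/mol at ωB97M-V/def2-TZVP//B3LYP-D3(BJ)/def2-SVP in the gas phase, in electronic energy, above the separated molecules. The blind forecast of 24.0 kcal/mol for the barrier in electronic energy above the separated molecules at ωB97M-V/def2-TZVP//B3LYP-D3(BJ)/def2-SVP in the gas phase was 12.1 kcal/mol too high.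

Next comes the geometry of the pass. The saddle point has a single imaginary frequency of 345i cm-1, and the path runs in one stage. How long are the two new bonds there? The optimised structure shows a C8-C6 distance of 1.81 Å at the transition state. The forecast of 2.05 Å for C8-C6 was 0.24 Å too long. The new carbon-oxygen bond comes in with a C9-O5 distance of 2.16 Å. The forecast of 2.45 Å for C9-O5 was 0.29 Å too long. The finished ring has a C8-C6 distance of 1.57 Å at the product end of the path and a C9-O5 distance of 1.47 Å.

Bond orders and charges are the next thing to read. The charges are IAO charges and the bond orders are of Wiberg's kind, in the IAO basis, at B3LYP-D3(BJ)/def2-SVP. Around the old ring the saddle point has a C7-C1 bond order of 1.62 at the transition state, a C8-C7 bond order of 1.18 and a C1-C9 bond order of 1.19. The aldehyde group shows a C6-O5 bond order of 1.33. Where does the charge go? In the calculation, partner A has given up 0.38 e of charge at the transition state, and partner B has taken up 0.38 e of charge at the transition state. The oxygen of partner B carries a charge of -0.39 e on O5 at the reactant end of the path and a charge of -0.57 e on O5 at the transition state. The carbon that bears the methoxy group carries a charge of 0.37 e on C9 at the reactant end of the path and a charge of 0.48 e on C9 at the transition state.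

How far has each new bond come? The bond order of C9-O5 at the transition state, 0.24, is smaller than that of C8-C6, 0.63. C8-C6 has covered 66% of the way to its product bond order at the transition state, and C9-O5 has covered 28% of the way to its product bond order. At the transition state, C9-O5 is less advanced than C8-C6, and along the path C8-C6 changes before C9-O5. In the motion across the saddle point, C8-C6 makes up 62% of the stretching of the two forming bonds in the imaginary mode, and C9-O5 makes up 38% of the stretching of the two forming bonds in the imaginary mode. The two forming bonds have made 47% of their change in bond order on average at the transition state. The blind forecast that the transition state would be central holds: the saddle point is central.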